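Two bonds have to be made in `Cl[C:1]1=[CH:9][CH:6]=[CH:2]C1.c1coc([CH:4]=[O:5])n1>>Cl[C@@:1]12C[C@@H:2]([CH:6]=[CH:9]1)[C@@H:4](c1ncco1)[O:5]2`: C2-C4 and C1-O5. The drawing shows none that breaks outright. C4-O5, C2-C6 and C9-C1 drop to single bonds, and C6-C9 rises to a double bond. As drawn, from left to right, this step is a hetero-Diels-Alder reaction of a diene with a heterodienophile. The chlorine stands on C1 and the oxazole ring on C4. In the product, C1 carries both the chlorine and O5, and O5 bridges C1 and C4. At the transition state the reacting atoms form a ring of six atoms, and the calculation has it endo.

How high does that transition state stand above the two molecules? And since one saddle point can be quoted as several numbers, all of them correct, which number is meant when someone says "the barrier"? The answer begins with a convention: the level is ωB97M-V/def2-TZVP//B3LYP-D3(BJ)/def2-SVP in the gas phase, the energies are given in electronic energy and a barrier is counted from the separated molecules, unless something else is named. On that footing the calculation gives this step a barrier that comes to 16.3 kcal/mol in electronic energy above the separated molecules at ωB97M-V/def2-TZVP//B3LYP-D3(BJ)/def2-SVP in the gas phase.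

The kinds of energy can now be taken one at a time. Zero-point energy is the vibrational energy that a molecule retains even in its lowest vibrational state. With this term included, the step has a barrier that comes to 18.1 kcal/mol in electronic energy with zero-point energy above the separated molecules at ωB97M-V/def2-TZVP//B3LYP-D3(BJ)/def2-SVP in the gas phase. The barrier, counted from the separated molecules, rises by 1.8 kcal/mol when electronic energy with zero-point energy takes the place of electronic energy at B3LYP-D3(BJ)/def2-SVP in the gas phase.

Enthalpy comes next, and the calculation assigns a barrier that comes to 17.3 kcal/mol in enthalpy above the separated molecules at ωB97M-V/def2-TZVP//B3LYP-D3(BJ)/def2-SVP in the gas phase. The barrier, counted from the separated molecules, moves by 1.0 kcal/mol when enthalpy takes the place of electronic energy at B3LYP-D3(BJ)/def2-SVP in the gas phase: the two values count as about the same.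

Free energy is the next kind on the way, and here the step shows a barrier that comes to 31.3 kcal/mol in free energy (harmonic, 1 atm) above the separated molecules at ωB97M-V/def2-TZVP//B3LYP-D3(BJ)/def2-SVP in the gas phase. The barrier, counted from the separated molecules, rises by 15.0 kcal/mol when free energy (harmonic, 1 atm) takes the place of electronic energy at B3LYP-D3(BJ)/def2-SVP in the gas phase. The treatment of the low modes is a further choice, and it yields a barrier that comes to 32.0 kcal/mol in free energy (low modes after Grimme, 1 atm) above the separated molecules at ωB97M-V/def2-TZVP//B3LYP-D3(BJ)/def2-SVP in the gas phase.

The standard state remains. With harmonic modes, the change of standard state yields a barrier that comes to 29.4 kcal/mol in free energy (harmonic, 1 M) above the separated molecules at ωB97M-V/def2-TZVP//B3LYP-D3(BJ)/def2-SVP in the gas phase. The barrier, counted from the separated molecules, rises by 13.1 kcal/mol when free energy (harmonic, 1 M) takes the place of electronic energy at B3LYP-D3(BJ)/def2-SVP in the gas phase. With the low modes after Grimme, the same change yields a barrier that comes to 30.2 kcal/mol in free energy (low modes after Grimme, 1 M) above the separated molecules at ωB97M-V/def2-TZVP//B3LYP-D3(BJ)/def2-SVP in the gas phase.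

Where does the step lead once both new bonds stand? The path ends with a reaction energy that comes to -6.3 kcal/mol in electronic energy between the minima at the two ends of the path at ωB97M-V/def2-TZVP//B3LYP-D3(BJ)/def2-SVP in the gas phase. The geometry method gives a reaction energy that comes to 1.1 kcal/mol in electronic energy between the minima at the two ends of the path at B3LYP-D3(BJ)/def2-SVP in the gas phase.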